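Before any energy is trusted, the bonds have to be named. In `CC(=O)O/[CH:2]=[CH:8]/[CH2:6][O:1][C:3](C)=[CH2:7]` a new bond C7-C2 forms, and O1-C6 breaks. Four bonds between them change their order as drawn. C3-O1 rises to a double bond, and C6-C8 rises to a double bond. C7-C3 drops to a single bond, and C8-C2 drops to a single bond. What comes out is `CC(=O)O[C@H:2]([CH2:7][C:3](C)=[O:1])[CH:8]=[CH2:6]`, a methyl ketone that carries the acetate group on C2 next to a vinyl group.

What does the saddle point look like? The reacting atoms O1, C3, C7, C2, C8 and C6 form a ring of six atoms there, and the shape of that ring is a boat. This structure, and the minima on both sides of it, were optimised at B3LYP-D3(BJ)/def2-SVP in the gas phase. Every other level named below is a single point on those structures.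

How high is the climb, and from where is it counted? A convention has to be fixed before a number means anything: what follows is electronic energy at B3LYP-D3(BJ)/def2-SVP in the gas phase wherever nothing else is named, with each barrier counted from the reactant at its lowest located minimum. At the geometry's own level the step has a barrier in electronic energy above the reactant at its lowest located minimum at B3LYP-D3(BJ)/def2-SVP in the gas phase that comes to 28.7 kcal/mol. What lies on the other side? The product stands at a -18.7 kcal/mol reaction energy in electronic energy between the separate, relaxed molecules of the two sides at B3LYP-D3(BJ)/def2-SVP in the gas phase.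

Now the sceptic's real question: how does this number differ once the level is exchanged and the structures are kept? Take the other basis set with the same functional to begin with. The single points yield a barrier in electronic energy above the reactant at its lowest located minimum at B3LYP-D3(BJ)/def2-TZVP//B3LYP-D3(BJ)/def2-SVP in the gas phase that comes to 27.1 kcal/mol. As for the shift, going from B3LYP-D3(BJ)/def2-SVP to B3LYP-D3(BJ)/def2-TZVP//B3LYP-D3(BJ)/def2-SVP, in electronic energy in the gas phase, lowers the barrier, counted from the reactant at its lowest located minimum, by 1.6 kcal/mol. The reaction energy has to be asked for as well, and here it is a -18.5 kcal/mol reaction energy in electronic energy between the separate, relaxed molecules of the two sides at B3LYP-D3(BJ)/def2-TZVP//B3LYP-D3(BJ)/def2-SVP in the gas phase.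

Next, the original basis set with another functional. There the step shows a barrier in electronic energy above the reactant at its lowest located minimum at PBE0-D3(BJ)/def2-SVP//B3LYP-D3(BJ)/def2-SVP in the gas phase that comes to 32.2 kcal/mol. Against the geometry's own level, going from B3LYP-D3(BJ)/def2-SVP to PBE0-D3(BJ)/def2-SVP//B3LYP-D3(BJ)/def2-SVP, in electronic energy in the gas phase, raises the barrier, counted from the reactant at its lowest located minimum, by 3.5 kcal/mol. Beside it stands a -19.3 kcal/mol reaction energy in electronic energy between the separate, relaxed molecules of the two sides at PBE0-D3(BJ)/def2-SVP//B3LYP-D3(BJ)/def2-SVP in the gas phase.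

Two levels remain, and both differ from the starting level in functional and in basis set. What does each of them say? One of them returns a barrier in electronic energy above the reactant at its lowest located minimum at ωB97X-D/def2-TZVP//B3LYP-D3(BJ)/def2-SVP in the gas phase that comes to 34.3 kcal/mol. For this level, going from B3LYP-D3(BJ)/def2-SVP to ωB97X-D/def2-TZVP//B3LYP-D3(BJ)/def2-SVP, in electronic energy in the gas phase, raises the barrier, counted from the reactant at its lowest located minimum, by 5.6 kcal/mol. Its companion number is a -19.9 kcal/mol reaction energy in electronic energy between the separate, relaxed molecules of the two sides at ωB97X-D/def2-TZVP//B3LYP-D3(BJ)/def2-SVP in the gas phase.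

The remaining level comes with a barrier in electronic energy above the reactant at its lowest located minimum at M06-2X/def2-TZVP//B3LYP-D3(BJ)/def2-SVP in the gas phase that comes to 35.8 kcal/mol. Set against the starting point, going from B3LYP-D3(BJ)/def2-SVP to M06-2X/def2-TZVP//B3LYP-D3(BJ)/def2-SVP, in electronic energy in the gas phase, raises the barrier, counted from the reactant at its lowest located minimum, by 7.1 kcal/mol. And the other side of the step? It is found at a -17.2 kcal/mol reaction energy in electronic energy between the separate, relaxed molecules of the two sides at M06-2X/def2-TZVP//B3LYP-D3(BJ)/def2-SVP in the gas phase.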